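In the reactant `CC[CH2:1][S:5][S@:3](C(C)(C)C)=[O:4]`, an ethyl group sits on C1 and a tert-butyl group on S3. The step as drawn is `CC[CH2:1][S:5][S@:3](C(C)(C)C)=[O:4]>>CC[CH:1]=[S:5].CC(C)(C)[S:3][OH:4]`. The step drawn here, read from left to right, is a syn elimination of a thiosulfinate over five centres, giving a thiocarbonyl compound and a sulfenic acid.

The reactant is a chain running from C1 through S5 to S3. C1 carries two hydrogens, H1 among them; S5 bears no substituent beyond its two neighbours in the chain; S3 is a stereocentre and carries O4 through a double bond. Two molecules stand on the product side. The thiocarbonyl compound `CC[CH:1]=[S:5]` holds C1 and S5, and C1 there carries the ethyl group and one hydrogen. The sulfenic acid `CC(C)(C)[S:3][OH:4]` holds S3, O4 and H1: the tert-butyl group sits on S3, S3 is bonded to O4, and O4 bears the former H1. New on the product side is the H1-O4 bond. Gone are the H1-C1 bond and the S5-S3 bond. H1 passes from C1 to O4. C1-S5 rises to a double bond, and S3-O4 drops to a single bond. At the transition state, C1, H1, O4, S3 and S5 form a ring of five atoms.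

The energies are electronic, in the gas phase; a reaction energy is the difference between the separate, relaxed molecules of the two sides; the two levels differ in how the energy is computed, not in the structures: the geometries are those of B3LYP-D3(BJ)/def2-SVP. The reaction energy of this step is 10.3 kcal/mol at B3LYP/def2-SVP, 18.6 kcal/mol at B3LYP-D3(BJ)/def2-SVP: a shift of +8.3 kcal/mol. Among the 96 steps counted for this class, the same change of level shifts the reaction energy by +7.7 kcal/mol in the median, by +6.2 kcal/mol to +8.9 kcal/mol in eight of ten; this step is among those counted and lies inside that span. For a further step of this class, its reaction energy at B3LYP/def2-SVP plus 7.7 kcal/mol stands for the one at B3LYP-D3(BJ)/def2-SVP, give or take 1.5 kcal/mol (how far that span reaches from its median); the margin is on the shift between the two levels alone, not on how accurate either level is. This step by the rule: 10.3 kcal/mol plus 7.7 kcal/mol comes to 18.0 kcal/mol; at B3LYP-D3(BJ)/def2-SVP the calculation gives 18.6 kcal/mol; the difference, 0.6 kcal/mol, is inside the margin; without the median shift the two values lie 8.3 kcal/mol apart.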